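What sits on the atoms that react? The reaction as drawn is `CC(=O)[CH:2]=[N+:8]=[N-:1].C[C:5]#[C:9]Br>>CC(=O)[C@@H:2]1[N:8]=[N:1][C:9](Br)=[C:5]1C`. In the diazo compound `CC(=O)[CH:2]=[N+:8]=[N-:1]`, C2 bears one hydrogen and an acetyl group, whose carbonyl carbon is joined directly to C2. C2 is double-bonded to N8, which carries the formal positive charge, and N8 is double-bonded to the terminal N1, which carries the formal negative charge. In the alkyne `C[C:5]#[C:9]Br`, C5 bears a methyl group, C9 bears a bromine atom, and C5-C9 is a triple bond.

The step drawn here, read from left to right, is a 1,3-dipolar cycloaddition of a diazo compound to an alkyne.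

Which new bonds appear? Two bonds form. C2-C5 joins the substituted carbon of the diazo compound to the alkyne carbon that bears the methyl group. N1-C9 joins the terminal nitrogen to the alkyne carbon that bears the bromine atom.

Which existing bonds change as drawn? C2-N8 drops to a single bond. C5-C9 drops to a double bond. N8-N1 is drawn as a double bond on both sides of the arrow.

What is new in the product? The product `CC(=O)[C@@H:2]1[N:8]=[N:1][C:9](Br)=[C:5]1C` is drawn with zero formal charge on N8 and N1, and it holds a new five-membered ring of three carbon atoms and two nitrogen atoms. C2 is now a stereocentre, drawn with one configuration, and bears its hydrogen and the acetyl group. C5 bears the methyl group and C9 the bromine atom, on the two ends of the ring's carbon-carbon double bond.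

Counted from the separated molecules: electronic energies, gas phase, geometries from B3LYP-D3(BJ)/def2-SVP throughout. The barrier of this step: 23.6 kcal/mol at B3LYP/def2-SVP; 15.7 kcal/mol at B3LYP-D3(BJ)/def2-SVP; the move, -7.9 kcal/mol. Of its class 226 steps are computed alike: for them that move has a median of -7.9 kcal/mol, and eight of ten lie between -9.7 kcal/mol and -6.2 kcal/mol: this step lies inside that span. Add the class's median to a barrier at B3LYP/def2-SVP: in eight of ten or more of these steps the sum lay within 1.8 kcal/mol of the barrier at B3LYP-D3(BJ)/def2-SVP; on a next step of the class allow for as much. For this step the sum is 15.7 kcal/mol and the barrier at B3LYP-D3(BJ)/def2-SVP 15.7 kcal/mol: 0.0 kcal/mol apart, within the allowance.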